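Student: In this ring opening, which has come furthest at the transition state: the bond from the hydroxyl oxygen to its hydrogen, the ring bond from the carbinol carbon to the neighbouring allylic methylene carbon, or the new bond from an alkene carbon to that hydrogen?

Tutor: `C[C:7]1([OH:1])C[CH:4]=[CH:8][CH2:5]1>>C[C:7](C[CH2:4][CH:8]=[CH2:5])=[O:1]` shows the step. The reactant is a five-membered carbocycle with one double bond, and one ring carbon bears a methyl group and a hydroxyl group. The product is an open-chain methyl ketone with a terminal vinyl group. C4-H1 forms; O1-H1 and C7-C5 break.

Bond by bond, the Wiberg order (IAO basis, at B3LYP-D3(BJ)/def2-SVP) at the reactant end of the path, then at the transition state, then at the product end: C4-H1 0.00, 0.26, 0.92; O1-H1 0.87, 0.57, 0.01; C7-C5 0.97, 0.26, 0.00; C7-O1 0.96, 1.43, 1.88; C5-C8 1.03, 1.52, 1.97; C8-C4 1.91, 1.39, 1.03.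

C7-C5 joins the carbinol carbon to a ring methylene, and C4-H1 joins an alkene carbon to the hydroxyl hydrogen; among the bonds that form or break the one furthest along at the transition state is C7-C5, which breaks, at 74% of its change in bond order; the one least far along is C4-H1, which forms, at 27%.

Again reactant end, transition state, product end of the path: the named atoms' IAO charges, at B3LYP-D3(BJ)/def2-SVP, in e: H1 0.33, 0.30, 0.15; O1 -0.54, -0.38, -0.40; C7 0.25, 0.36, 0.39; C5 -0.27, -0.42, -0.31; C8 -0.15, -0.09, -0.11; C4 -0.15, -0.32, -0.24.

C5 is the ring methylene that becomes the terminal carbon of the vinyl group, and of the three places it is at the transition state that C5 is most negative: by 0.15 e against the reactant end of the path, by 0.11 e against the product end.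

C4 is the alkene carbon that receives H1, with a ring methylene on its other side, and on the way to the transition state C4 and C5 have become more negative by 0.17 e and 0.15 e: the two largest such shifts among the named atoms.

O1 is the hydroxyl oxygen of the reactant and the carbonyl oxygen of the ketone, and among the named atoms O1 has become more positive by 0.16 e on the way to the transition state, more than any other.

Added up over the changing bonds that end at one atom, the Wiberg orders at the reactant end of the path, at the transition state and at the product end come to: C5 (C7-C5 and C5-C8): 2.00, 1.78, 1.97, lowest at the transition state; C4 (C4-H1 and C8-C4): 1.91, 1.65, 1.95, lowest at the transition state; O1 (O1-H1 and C7-O1): 1.83, 2.00, 1.89, highest at the transition state.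

Lowest at the transition state, by 0.10 or more against both ends, in 95, neither lowest nor highest by that much in 5, highest in 0: that is how the sum of the orders of an atom's changing bonds stands in every 100 named atoms, in the steps computed for this set as this one was, that have two or more such bonds and are more negative at the transition state than at either end of the path; C5 is among the 95 with the lowest sum at the transition state.

For the six-membered ring of reacting atoms that runs from O1 through H1 to C4 and back through C5 to C7, the calculation finds a barrier in electronic energy above the minimum at the reactant end of the path at ωB97M-V/def2-TZVP//B3LYP-D3(BJ)/def2-SVP in the gas phase that comes to 65.7 kcal/mol.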